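`O=[C:4]1[CH2:7][C@:9](c2ccccc2)(C2CCC2)[O:8]1`

Let us start with what you can read off the drawing. C9 carries a phenyl ring and a cyclobutyl ring, and it is bonded to C7 and to O8. C7 is a plain methylene. C4, next to it, carries the carbonyl oxygen and closes the ring through O8. Here is the step as drawn: `O=[C:4]1[CH2:7][C@:9](c2ccccc2)(C2CCC2)[O:8]1>>O=[C:4]=[CH2:7].c1ccc([C:9](C2CCC2)=[O:8])cc1`. The step drawn here, read from left to right, is a [2+2] cycloreversion of a beta-lactone to a ketene and a carbonyl compound.

What changes? C7-C9 breaks and O8-C4 breaks, C7-C4 rises to a double bond, and C9-O8 rises to a double bond. You end with two molecules: the small ketene, and a carbonyl compound that keeps the phenyl and cyclobutyl rings on C9.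

Now a question that sounds simple: how high is the barrier? Which number do you quote when one saddle point can carry several? And how does that number move as you pass from one kind of energy to the next?

Let us fix the ground first: unless something else is named, an energy here is an electronic energy at ωB97M-V/def2-TZVP on geometries from B3LYP-D3(BJ)/def2-SVP in the gas phase, and a barrier is counted from the reactant at its lowest located minimum. On that footing the step has a 53.9 kcal/mol barrier in electronic energy above the reactant at its lowest located minimum at ωB97M-V/def2-TZVP//B3LYP-D3(BJ)/def2-SVP in the gas phase.

Your first correction is the zero-point energy. With it in place, the step shows a 51.5 kcal/mol barrier in electronic energy with zero-point energy above the reactant at its lowest located minimum at ωB97M-V/def2-TZVP//B3LYP-D3(BJ)/def2-SVP in the gas phase. You can also read that correction as a shift: going from electronic energy to electronic energy with zero-point energy at B3LYP-D3(BJ)/def2-SVP in the gas phase lowers the barrier, counted from the reactant at its lowest located minimum, by 2.4 kcal/mol.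

Next comes enthalpy. The enthalpy of activation is the difference in enthalpy between the transition state and the reactant. For this step you have a 51.7 kcal/mol barrier in enthalpy above the reactant at its lowest located minimum at ωB97M-V/def2-TZVP//B3LYP-D3(BJ)/def2-SVP in the gas phase.

And free energy? Here the step carries a 51.5 kcal/mol barrier in free energy (harmonic, 1 atm) above the reactant at its lowest located minimum at ωB97M-V/def2-TZVP//B3LYP-D3(BJ)/def2-SVP in the gas phase.

What about the low modes? Treat them after Grimme and you arrive at a 51.2 kcal/mol barrier in free energy (low modes after Grimme, 1 atm) above the reactant at its lowest located minimum at ωB97M-V/def2-TZVP//B3LYP-D3(BJ)/def2-SVP in the gas phase.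

Last comes the standard state. Switch it in the harmonic treatment and you read a 51.5 kcal/mol barrier in free energy (harmonic, 1 M) above the reactant at its lowest located minimum at ωB97M-V/def2-TZVP//B3LYP-D3(BJ)/def2-SVP in the gas phase. Switch it in the Grimme treatment and you read a 51.2 kcal/mol barrier in free energy (low modes after Grimme, 1 M) above the reactant at its lowest located minimum at ωB97M-V/def2-TZVP//B3LYP-D3(BJ)/def2-SVP in the gas phase.

Which of these is the barrier, then? Each one is, once you name its kind of energy, its zero and its level.

Where does the step lead? The step has a reaction energy of 20.3 kcal/mol in electronic energy between the minima at the two ends of the path at B3LYP-D3(BJ)/def2-SVP in the gas phase. The same path shows a reaction energy of 23.5 kcal/mol in electronic energy between the minima at the two ends of the path at ωB97M-V/def2-TZVP//B3LYP-D3(BJ)/def2-SVP in the gas phase.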